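`C[C:9]([CH3:6])=[CH:10][N-:5][N+:7]#[C:8]c1ccccc1`

H6-C8 and H6-C6 are the bonds to be made and broken in `C[C:9]([CH3:6])=[CH:10][N-:5][N+:7]#[C:8]c1ccccc1>>C[C:9](=[CH2:6])/[CH:10]=[N:5]\[N:7]=[CH:8]\c1ccccc1`. As drawn, from left to right, this step is a [1,6] shift of hydrogen from a methyl group, cis to the dipole on the far carbon of the vinyl group, to the nitrile carbon of an N-vinyl nitrile imine, giving an azine. This shift is one of two rival steps of this nitrile imine, and this calculation does not show it to beat the other, ring closure to a 4H-pyrazole.

What does the left side hold? The reactant is the nitrile imine. C9 carries two methyl groups, one of them C6 with H6 among its three hydrogens, and C9 is doubly bonded to C10. C10 bears one hydrogen and is joined to N5, which has a formal negative charge. N5 is joined to N7, which has a formal positive charge and a triple bond to C8. C8 bears a phenyl group and no hydrogen.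

What does the right side hold? The product is the azine, a neutral molecule with no formal charges. Its chain runs from the methylene end C6 through C9, C10, N5 and N7 to C8. C9 bears a methyl group beside C6, and C8 bears the former H6 and the phenyl group.

Which bonds are new, and which are gone? H6-C8 forms and H6-C6 breaks. C6-C9 rises to a double bond, and C10-N5 rises to a double bond. C9-C10 drops to a single bond. N7-C8 is triple on the left and double on the right.

All energies are electronic energies in the gas phase; a reaction energy is the difference between the reactant and the product, each at its lowest located minimum; the two levels differ in how the energy is computed, not in the structures: the geometries are those of B3LYP-D3(BJ)/def2-SVP. From B3LYP-D3(BJ)/def2-SVP to ωB97M-V/def2-TZVP this step's reaction energy goes from -23.5 kcal/mol to -30.1 kcal/mol, a shift of -6.6 kcal/mol. Among the 99 steps counted for this class, shifts run from -8.6 kcal/mol to -5.9 kcal/mol in eight cases of ten, with a median of -7.2 kcal/mol; this step, one of those counted, lies inside that span. Given a further step of the class, the class's rule gives that step's reaction energy at ωB97M-V/def2-TZVP as the one at B3LYP-D3(BJ)/def2-SVP less 7.2 kcal/mol, with a margin of 1.4 kcal/mol (how far that span reaches from its median); it is the shift's spread that the margin measures: how near either level comes to the true value is another matter. Worked on this step, -23.5 kcal/mol less 7.2 kcal/mol makes -30.7 kcal/mol, against -30.1 kcal/mol at ωB97M-V/def2-TZVP; the difference, 0.6 kcal/mol, is inside the margin; if the 7.2 kcal/mol is left out, the gap comes to 6.6 kcal/mol.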